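`O=[C:8]=[CH:5]Cl.O=[C:6]=[CH:7]Cl`

Look at the two molecules before anything else. Both are `O=C=CCl`: a cumulated unit whose end carbon carries one chlorine and one hydrogen. In one partner that end carbon is C5 and the carbonyl carbon next to it is C8. In the other partner the same places are C7 and C6. What has to happen? The bond C5-C6 forms and the bond C8-C7 forms, and the result is a four-membered ring, `O=C1[C@H](Cl)C(=O)[C@@H]1Cl`, with two ketone groups and a chlorine on each of the other two ring carbons.

How high should the climb be? The forecaster reasoned that each new bond joins an electron-rich end carbon to an electron-poor central carbon, and that this complementary pairing should ease the approach. It thought that the chlorines would help the bond formation. Against this the forecaster argued that bending two linear units into a small ring should cost energy. For the reaction energy it expected two weak pi bonds to be traded for two sigma bonds, and it expected the ring to take back part of that gain.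

Now you need a convention: barriers are counted from the separated molecules; unless something else is named they are given in electronic energy, in the gas phase, at ωB97M-V/def2-TZVP//B3LYP-D3(BJ)/def2-SVP. For this saddle point the calculation gives a 13.0 kcal/mol barrier in electronic energy above the separated molecules at ωB97M-V/def2-TZVP//B3LYP-D3(BJ)/def2-SVP in the gas phase. On the height of the climb, the blind forecast of 27.0 kcal/mol for the barrier in electronic energy above the separated molecules at ωB97M-V/def2-TZVP//B3LYP-D3(BJ)/def2-SVP in the gas phase came out 14.0 kcal/mol too high. The blind forecast of -24.0 kcal/mol for the reaction energy in electronic energy between the separate, relaxed molecules of the two sides at ωB97M-V/def2-TZVP//B3LYP-D3(BJ)/def2-SVP in the gas phase came out 8.9 kcal/mol too high.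

What happens when you change the kind of energy? With zero-point energy you get a 14.1 kcal/mol barrier in electronic energy with zero-point energy above the separated molecules at ωB97M-V/def2-TZVP//B3LYP-D3(BJ)/def2-SVP in the gas phase. Next comes a 13.6 kcal/mol barrier in enthalpy above the separated molecules at ωB97M-V/def2-TZVP//B3LYP-D3(BJ)/def2-SVP in the gas phase. The same saddle point then stands as a 26.1 kcal/mol barrier in free energy (harmonic, 1 atm) above the separated molecules at ωB97M-V/def2-TZVP//B3LYP-D3(BJ)/def2-SVP in the gas phase. Treat the low modes differently and you read a 26.6 kcal/mol barrier in free energy (low modes after Grimme, 1 atm) above the separated molecules at ωB97M-V/def2-TZVP//B3LYP-D3(BJ)/def2-SVP in the gas phase. The standard state of a free energy fixes the concentration or pressure at which every species is counted. At the other standard state you find a 24.2 kcal/mol barrier in free energy (harmonic, 1 M) above the separated molecules at ωB97M-V/def2-TZVP//B3LYP-D3(BJ)/def2-SVP in the gas phase.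

And from where do you count? The two partners can form a complex, and from that starting point the computed value is a 15.7 kcal/mol barrier in electronic energy above the complex of the two partners at ωB97M-V/def2-TZVP//B3LYP-D3(BJ)/def2-SVP in the gas phase.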